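`N#Cc1ccc(Cn2cncc2CN2CC[C@@H:1](c3ccccc3)[N:4]([C:3]([CH:5]3CCCC[CH2:2]3)=[O:7])[CH2:6]C2)cc1`

Start with the rings. A benzene ring bearing a nitrile group is tied through a methylene to a nitrogen of an imidazole ring, and the imidazole carbon beside that nitrogen sends a second methylene to the nitrogen of a saturated ring. That saturated ring holds N4 as its other nitrogen, flanked by C1, which carries a phenyl group, and by C6, a plain methylene. On N4 sits the carbonyl carbon C3 with its oxygen O7, and C3-C5 leads to a cyclohexane ring. Here is the drawing: `N#Cc1ccc(Cn2cncc2CN2CC[C@@H:1](c3ccccc3)[N:4]([C:3]([CH:5]3CCCC[CH2:2]3)=[O:7])[CH2:6]C2)cc1`. A student asks: how high is the barrier to turning about C3-N4? The step is a rotation around the carbon-nitrogen bond of a tertiary amide. In the starting form C1 stands on the side of O7, and in the final form C6 does. The origin of both energies and geometries is the neural network potential OrbMol v2.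

A forecaster read the drawing alone. The forecaster took the axis for a partial double bond between a carbonyl and a ring nitrogen, one that broke when the nitrogen lone pair left conjugation with the carbonyl. With nothing around the isolated molecule to stabilise the polar flat form, the barrier seemed likely to sit below the usual figure for a simple dialkyl amide. The branched cyclohexyl carbon on C3 appeared to crowd the flat ground state against the ring carbon on its side, and the forecaster thought part of that strain would be released at the top of the barrier, trimming it a little further. The more substituted C1 pushing against the cyclohexyl branch suggested a final form a little above the starting form. At the top of the barrier, the axis was to lose its double-bond character and stretch toward a single bond from a pyramidal nitrogen to a carbonyl carbon.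

Now the calculation. The potential was built to copy ωB97M-V in def2-TZVPD. The energies come first. Values are gas-phase electronic energy, measured from the first minimum. The turn begins with a climb of 5.3 kcal/mol to the saddle point. The barrier rests on one starting conformer. The guess for the barrier, 15.0 kcal/mol, ended up 9.7 kcal/mol too high. The second minimum sits 7.9 kcal/mol below the first. The profile also holds a return barrier of 13.2 kcal/mol. The guess for the end minus the start, 0.8 kcal/mol, turned out 8.7 kcal/mol too high.

The geometry follows. C3-N4 is 1.38 Å in the starting form, 1.44 Å at the top of the barrier and 1.38 Å in the final form. The guess for the axis at the transition state, 1.45 Å, was 0.01 Å too long. At the top of the barrier the angle sum at N4 comes to about 350°; it is 359° in the starting form and 359° in the final form. At the top of the barrier the dihedral angle O7-C3-N4-C1 comes to 63°; it is about 15° in the starting form and about 175° in the final form. The torsion O7-C3-N4-C6 reads -81° at the top of the barrier, against about -150° in the starting form and about 5° in the final form. At the top of the barrier both groups on N4 lean toward O7, one on each face of the carbonyl plane. In the starting form C3-O7 is 1.22 Å, at the top of the barrier 1.21 Å, in the final form 1.23 Å. C3-C5 is 1.54 Å in the starting form, 1.51 Å at the top of the barrier and 1.52 Å in the final form. C3-C5 turns as well on the way. The dihedral angle N4-C3-C5-C2 moves from about -25° through -55° at the top of the barrier to about -110°. Just one of the two ways over the top was calculated.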